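Two molecules are drawn here, and the groups on their reacting atoms can be read straight off them. The nitrile oxide `CC[C:2]#[N+:8][O-:9]` has an ethyl group on its terminal carbon C2. C2 is triply bonded to N8, which bears the formal positive charge, and N8 carries O9, which bears the formal negative charge. In the alkene `C[C:6](Cl)=[CH2:7]`, C6 carries a methyl group and a chlorine, while C7, its partner across the double bond, is a bare methylene end. C2 and O9 are the two ends of the nitrile oxide that bond, and each alkene carbon can go to either end, so the reaction has a fork.

One branch is drawn as `CC[C:2]#[N+:8][O-:9].C[C:6](Cl)=[CH2:7]>>CC[C:2]1=[N:8][O:9][CH2:7][C@@:6]1(C)Cl`. Here C2-C6 and O9-C7 form, and the carbon bearing the chlorine ends up bonded to the ring carbon with the ethyl group. This is the substituted carbon at carbon path, with the product `CCC1=NOC[C@@]1(C)Cl`. The other branch is `CC[C:2]#[N+:8][O-:9].C[C:6](Cl)=[CH2:7]>>CC[C:2]1=[N:8][O:9][C@@:6](C)(Cl)[CH2:7]1`. Here C2-C7 and O9-C6 form, C7 lies between C2 and C6 in the ring, and the carbon bearing the chlorine is bonded to oxygen. This is the substituted carbon at oxygen path, with the product `CC[C:2]1=[N:8][O:9][C@@:6](C)(Cl)[CH2:7]1`. Either way a five-membered ring closes from C2, N8, O9 and the two alkene carbons. The triple bond C2-N8 becomes a double bond, and C6-C7 drops to a single bond.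

What should one look for in these structures? The forecaster reasoned that the ethyl-bearing C2 would approach a carbon holding a methyl group and a chlorine only with difficulty. The forecaster thought that the slender O9 would accept such a neighbour with small penalty. The forecaster argued that C6 would be the better site for partial positive character, and that the nucleophilic oxygen end would seek it out. The forecaster reasoned that both arguments would send C2 to the bare C7 and O9 to C6. The forecaster expected that the substituted carbon at oxygen path would have the lower barrier, and it guessed a size for the gap.

Here the level is ωB97M-V/def2-TZVP//B3LYP-D3(BJ)/def2-SVP in the gas phase, energies are told in electronic energy and a barrier is measured from the separated molecules, save where something else is named. On the order of the two barriers, the blind forecast that the substituted carbon at oxygen path would have the lower barrier holds: the barrier in electronic energy above the separated molecules at ωB97M-V/def2-TZVP//B3LYP-D3(BJ)/def2-SVP in the gas phase on the substituted carbon at carbon path, 17.6 kcal/mol, is higher than that on the substituted carbon at oxygen path, 15.0 kcal/mol. As for the size of the gap, the blind forecast of 3.0 kcal/mol for the gap by which the substituted carbon at oxygen path would lie below the other, both barriers taken in electronic energy above the separated molecules at ωB97M-V/def2-TZVP//B3LYP-D3(BJ)/def2-SVP in the gas phase, came out 0.4 kcal/mol too large, which counts as a hit.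

The geometries of the two saddle points come next. Each holds the reacting atoms in a ring of five atoms. One optimised structure has C2-C6 at 2.19 Å and O9-C7 at 2.23 Å at the transition state of the substituted carbon at carbon path. Its rival has C2-C7 at 2.17 Å and O9-C6 at 2.42 Å at the transition state of the substituted carbon at oxygen path. Set against one another, the barrier in electronic energy above the separated molecules at ωB97M-V/def2-TZVP//B3LYP-D3(BJ)/def2-SVP in the gas phase of the substituted carbon at oxygen path lies 2.6 kcal/mol below that of the substituted carbon at carbon path. The substituted carbon at oxygen path is favoured over the substituted carbon at carbon path, of the paths computed.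

What distinguishes the two transition states in their electrons? Bond orders are Wiberg bond orders in the IAO basis and charges are IAO charges, at B3LYP-D3(BJ)/def2-SVP. Along the reaction path, the transition state is early in both paths. At the carbon end of the nitrile oxide, the charge on C2 at the transition state of the substituted carbon at carbon path, 0.04 e, and that at the transition state of the substituted carbon at oxygen path, 0.03 e, are about the same. At the oxygen end, the charge on O9 at the transition state of the substituted carbon at carbon path, -0.31 e, is more positive than that at the transition state of the substituted carbon at oxygen path, -0.34 e. The alkene carbons carry -0.01 e on C6 at the transition state of the substituted carbon at carbon path and -0.25 e on C7. At the rival saddle point they carry 0.05 e on C6 at the transition state of the substituted carbon at oxygen path and -0.33 e on C7.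

For the finished rings, the reaction energy in electronic energy between the separate, relaxed molecules of the two sides at ωB97M-V/def2-TZVP//B3LYP-D3(BJ)/def2-SVP in the gas phase on the substituted carbon at carbon path, -46.9 kcal/mol, is higher than that on the substituted carbon at oxygen path, -53.0 kcal/mol. One further pair of barriers remains: the barrier in electronic energy above the separated molecules at B3LYP-D3(BJ)/def2-SVP in the gas phase on the substituted carbon at carbon path, 12.7 kcal/mol, is higher than that on the substituted carbon at oxygen path, 10.3 kcal/mol.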